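`C[C:5](C)=[N+:1](c1ccc(Br)cc1)[BH3-:7]`

Which bonds change in this adduct of a borane and an imine, and how far does its barrier shift?

Take the drawing first. C5 carries two methyl groups and is doubly bonded to N1, and N1 also carries B7 and a phenyl ring with a bromine para to N1. B7 holds three hydrogens, among them H7. The reaction is `C[C:5](C)=[N+:1](c1ccc(Br)cc1)[BH3-:7]>>C[CH:5](C)[N:1](c1ccc(Br)cc1)[BH2:7]`. The step drawn here, read from left to right, is a hydride shift from boron to carbon in the Lewis adduct of a borane and an imine. The step starts from the Lewis adduct of the borane and the imine, and the B-N bond stays; the saddle point and the path are computed here for that adduct alone, in the gas phase.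

Now the account of the bonds. In the reactant, N1 bears a formal positive charge and B7 a formal negative charge. The bond H7-C5 forms and B7-H7 breaks, and C5-N1 drops to a single bond. C5 has three neighbours in the reactant and four in the product: the two methyl carbons, N1 and the former H7. In the product, C5 is the central carbon of an isopropyl group on N1. N1 and B7 carry no formal charge there, and B7 is left with two hydrogens.

The structures are the gas-phase ones throughout, and a solvent model is laid on them in single-point calculations; every barrier is taken from the reactant at its lowest located minimum; all barriers rest on electronic energies from B3LYP-D3(BJ)/def2-SVP. For this step a barrier of 25.3 kcal/mol in the gas phase stands beside one of 28.2 kcal/mol in a conductor-like polarizable continuum model of acetonitrile: the change of medium shifts the barrier by +2.9 kcal/mol. Across the 108 steps counted in this class, a median shift of +2.7 kcal/mol is found, and a span of +1.9 kcal/mol to +3.3 kcal/mol for eight of ten; this step belongs to those counted and lies within that span. Where a further step of this class comes in, the estimate of the barrier in the conductor-like model of acetonitrile is the value in the gas phase plus 2.7 kcal/mol, plus or minus 0.8 kcal/mol, the farthest that the span runs from its median; the margin is on the shift alone, not on how true the continuum model is. This step's barrier by the rule is 25.3 kcal/mol plus 2.7 kcal/mol, which is 28.0 kcal/mol; computed in the conductor-like model of acetonitrile, the barrier is 28.2 kcal/mol, a distance of 0.2 kcal/mol, inside the margin; without the 2.7 kcal/mol of the rule the gap is 2.9 kcal/mol.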